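`C[N:2]([C:3](C(F)F)=[O:4])[SiH:9](C)C>>C/[N:2]=[C:3](\C(F)F)[O:4][SiH:9](C)C`

`C[N:2]([C:3](CC#N)=[O:4])[SiH:9](C)C>>C/[N:2]=[C:3](\CC#N)[O:4][SiH:9](C)C`

The two reactions drawn here belong to one class: read from left to right, each is a 1,3-shift of a silyl group from nitrogen to oxygen.

The single change between the two structures is the group on C3: a difluoromethyl group in the difluoromethyl member, a cyanomethyl group in the cyanomethyl member. The remaining atoms are drawn alike in both. Each reactant is an amide whose nitrogen, N2, bears a methyl group, a dimethylsilyl group and the carbonyl carbon C3; the silicon atom Si9 carries one hydrogen and two methyl groups, and C3 is double-bonded to O4. In both reactions one bond forms, Si9-O4, and one breaks, Si9-N2. In the same step, N2-C3 rises to a double bond and C3-O4 drops to a single bond. The varied group is attached directly to C3, which stands between N2 and O4, the two atoms that exchange the silicon. C3 itself neither forms nor breaks a bond as drawn, although both of its bonds within the reacting unit change order. Each product is a silyl imidate: C3 still bears the varied group, N2 keeps its methyl group, and O4 carries the dimethylsilyl group.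

A barrier means, for both members, the height above the reactant at its lowest located minimum; both levels use one set of geometries, optimised at B3LYP-D3(BJ)/def2-SVP; every barrier below is an electronic energy in the gas phase; at 1.0 kcal/mol or less a gap counts as too close to call.

At B3LYP/def2-SVP, the difluoromethyl member has a barrier of 17.4 kcal/mol and the cyanomethyl member one of 18.5 kcal/mol: the difluoromethyl member has the lower barrier, by 1.1 kcal/mol.

At B3LYP-D3(BJ)/def2-SVP the calculation gives 18.4 kcal/mol for the difluoromethyl member and 19.1 kcal/mol for the cyanomethyl member; at 0.7 kcal/mol apart the two are too close to call.

Going from B3LYP/def2-SVP to B3LYP-D3(BJ)/def2-SVP, the barrier of the difluoromethyl member moves by +1.0 kcal/mol, that of the cyanomethyl member by +0.6 kcal/mol; the cyanomethyl member's barrier less the difluoromethyl member's makes a gap of +1.1 kcal/mol before the change and of +0.7 kcal/mol after, a move of 0.4 kcal/mol.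

Taking the counted pairs of the class together, 244 pairs of 171 reactions, 1.0 kcal/mol is the median size of a barrier's move and 0.2 kcal/mol that of a gap's; eight of ten gaps move by 0.5 kcal/mol or less; of the 166 pairs whose gap is called at B3LYP/def2-SVP, the order at B3LYP-D3(BJ)/def2-SVP is the same in 157, the reverse in none and too close to call in 9; the count takes in this pair too.

When a further pair of the class is taken up, carry the gap over from B3LYP/def2-SVP to B3LYP-D3(BJ)/def2-SVP unchanged and allow 0.5 kcal/mol, which covers eight cases of ten; against a gap's 0.2 kcal/mol, a barrier's own median move is 1.0 kcal/mol: twice as much or more; what is counted is what the change of level does to a pair's gap, not the error of either level.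

This pair's gap moves by 0.4 kcal/mol, within the allowance of 0.5 kcal/mol; the order of the two is called at B3LYP/def2-SVP and too close to call at B3LYP-D3(BJ)/def2-SVP.

How often such an estimate holds was counted on some computed cases of the class; for further cases it may hold less often.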